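What can be read off the drawing before anything is computed? The reactant is `[H]/N=[CH:4]\[CH2:8][CH:7](N)[NH2:6]`. C7 carries one hydrogen and two amino groups, and N6 is the nitrogen of one of them. C4 is an imine carbon: it carries one hydrogen and a double bond to nitrogen. C8 is a methylene group joined to C7 on one side and to C4 on the other. In this drawing N6 and C4 are not bonded to each other.

The step as drawn is `[H]/N=[CH:4]\[CH2:8][CH:7](N)[NH2:6]>>N[CH:7]=[CH2:8].[H]/N=[CH:4]\[NH2:6]`. Compare the two sides atom by atom. On the right stand two molecules, `[CH2:8]=[CH:7]N` and `[H]/N=[CH:4]\[NH2:6]`. N6-C4 forms, C8-C4 breaks, C7-N6 breaks, and C7-C8 rises to a double bond. So the amino group of N6 travels from C7 to C4, and the chain splits between C8 and C4. The second amino group stays on C7, and the imine nitrogen stays on C4. The reacting atoms N6, C7, C8 and C4 form a ring of four atoms at the transition state. What has to be known next is the timing of these changes, the place of the saddle and its height.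

From the structures alone, one would expect the second amino group on C7 to matter. The forecaster reasoned that its lone pair should assist the stretching of C7-N6. The forecaster argued that departure of N6 from C7 would be the first motion. Only once N6 had swung toward C4 would the imine carbon accept it, and C8-C4 should then break. The forecaster concluded that a single saddle would carry a path of two stages. The forecaster judged that this saddle would lie near the middle of the coordinate. It reasoned that one bond would be gone there and that two others would still be changing. The forecaster pictured a zwitterion-like shift in a neutral molecule with no solvent around it, and it guessed the barrier from that picture.

Each of these claims can be tested, but a number means little until its terms are fixed. Barriers are counted from the minimum at the reactant end of the path; unless something else is named they are given in electronic energy, in the gas phase, at B3LYP-D3(BJ)/def2-SVP. By bond order is meant the Wiberg bond order in the IAO basis, by charge the IAO charge.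

Now to the molecule on the way up. Three things have to be watched at once: the distance N6-C4 and the bonds C8-C4 and C7-N6. 26% into the stretch of the path in which the bonds change, the electronic energy at B3LYP-D3(BJ)/def2-SVP in the gas phase stands at 47.9 kcal/mol above the minimum at the reactant end of the path; N6-C4 is 1.81 Å long (bond order 0.42), C8-C4 is 1.57 Å long (0.93), C7-N6 is 1.75 Å long (0.76).

The next thing to ask is where the top of the profile stands. The transition state lies at 43% of the stretch of the path in which the bonds change. The blind forecast that the transition state would be central holds: judged by how far the bond changes have come, the transition state is central.

Knowing the place of the saddle still leaves its cost open. How high is it? The saddle point has a barrier of 61.7 kcal/mol in electronic energy above the minimum at the reactant end of the path at B3LYP-D3(BJ)/def2-SVP in the gas phase. Beside it comes a barrier of 66.1 kcal/mol in electronic energy above the minimum at the reactant end of the path at ωB97M-V/def2-TZVP//B3LYP-D3(BJ)/def2-SVP in the gas phase. The blind forecast of 39.0 kcal/mol for the barrier in electronic energy above the minimum at the reactant end of the path at B3LYP-D3(BJ)/def2-SVP in the gas phase lies 22.7 kcal/mol under the calculated value.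

A height says nothing about timing, and timing is the next thing to pin down. Where along the stretch does each bond reach the midpoint of its change? C7-N6 reaches half of its change at 39% of the stretch of the path in which the bonds change, and C8-C4 reaches half of its change at 61% of that stretch. N6-C4 reaches half of its change at 36% of that stretch. Turning to the sequence, the blind forecast that C7-N6 would change before C8-C4 along the path holds: along the path C7-N6 changes before C8-C4. What of the incoming nitrogen and the bond it leaves? Along the path N6-C4 and C7-N6 change together. How do the two breaking bonds compare at the saddle itself? At the transition state, C7-N6 is further along than C8-C4. Does the path then divide into stages? The blind forecast that the path would run in two stages does not hold: along the path the bonds change in one stage.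

One point on the climb says nothing about the far side of the saddle, and the three bonds have to be read again there. What is left of N6-C4, C8-C4 and C7-N6 at the far edge of the stretch in which they change? 99% into the stretch of the path in which the bonds change, the electronic energy at B3LYP-D3(BJ)/def2-SVP in the gas phase stands at 20.7 kcal/mol above the minimum at the reactant end of the path; N6-C4 is 1.42 Å long (bond order 1.08), C8-C4 is 2.61 Å long (0.04), C7-N6 is 2.69 Å long (0.01). At 99% of that stretch the path is not yet at its end: the energy there lies 19.6 kcal/mol above the minimum at the product end of the path. The step as a whole has a reaction energy of 1.1 kcal/mol in electronic energy between the minima at the two ends of the path at B3LYP-D3(BJ)/def2-SVP in the gas phase.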